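Start with the groups on the reacting atoms. In the diene `Cl/[CH:8]=[CH:6]\[CH:4]=[CH2:7]` a chlorine sits on C8, while the other end, C7, is a plain methylene carbon. In the dienophile `O=C(C(F)(F)F)[CH:1]=[CH2:5]` the carbon C1 bears a carbonyl group that in turn carries a trifluoromethyl group, and C5 is a methylene end. The new bonds C7-C1 and C8-C5 form, so a six-membered ring closes in `O=C(C(F)(F)F)[C@H:1]1[CH2:7][CH:4]=[CH:6][C@@H:8](Cl)[CH2:5]1`. At the transition state the reacting atoms form a ring of six atoms, in the exo shape with the carbonyl group s-cis to the C1-C5 double bond.

How high should the climb be? The forecaster reasoned that the carbonyl and trifluoromethyl groups pull electron density out of the vinyl group and make it a willing partner. It reasoned that the chlorine alters the diene only mildly through its electrons, but that its cis placement would get in the way of the approaching dienophile and raise the barrier. The forecaster expected the exo approach to cost somewhat more than the best alternative. For the reaction energy, the forecaster reasoned that trading two pi bonds for two sigma bonds should release a great deal of energy.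

A convention comes before any number: what follows is electronic energy at ωB97M-V/def2-TZVP on geometries from B3LYP-D3(BJ)/def2-SVP in the gas phase wherever nothing else is named, with each barrier counted from the separated molecules. The saddle point then stands as a 22.7 kcal/mol barrier in electronic energy above the separated molecules at ωB97M-V/def2-TZVP//B3LYP-D3(BJ)/def2-SVP in the gas phase. On this height, the blind forecast of 16.0 kcal/mol for the barrier in electronic energy above the separated molecules at ωB97M-V/def2-TZVP//B3LYP-D3(BJ)/def2-SVP in the gas phase lies 6.7 kcal/mol under the calculated value. The product side closes with a reaction energy of -46.2 kcal/mol in electronic energy between the separate, relaxed molecules of the two sides at ωB97M-V/def2-TZVP//B3LYP-D3(BJ)/def2-SVP in the gas phase. The blind forecast of -40.0 kcal/mol for the reaction energy in electronic energy between the separate, relaxed molecules of the two sides at ωB97M-V/def2-TZVP//B3LYP-D3(BJ)/def2-SVP in the gas phase lies 6.2 kcal/mol over the calculated value.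

What does the kind of energy change? Zero-point energy is the vibrational energy that a molecule keeps even in its lowest state. Adding it yields a 24.5 kcal/mol barrier in electronic energy with zero-point energy above the separated molecules at ωB97M-V/def2-TZVP//B3LYP-D3(BJ)/def2-SVP in the gas phase. The next kind is enthalpy, with a 23.6 kcal/mol barrier in enthalpy above the separated molecules at ωB97M-V/def2-TZVP//B3LYP-D3(BJ)/def2-SVP in the gas phase. The harmonic free energy brings a 38.0 kcal/mol barrier in free energy (harmonic, 1 atm) above the separated molecules at ωB97M-V/def2-TZVP//B3LYP-D3(BJ)/def2-SVP in the gas phase. With the low modes treated after Grimme and the standard state changed, the calculation arrives at a 36.8 kcal/mol barrier in free energy (low modes after Grimme, 1 M) above the separated molecules at ωB97M-V/def2-TZVP//B3LYP-D3(BJ)/def2-SVP in the gas phase.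

From where is the count taken? The two partners can also form a complex, and from that starting point the same saddle point is a 23.7 kcal/mol barrier in electronic energy above the complex of the two partners at ωB97M-V/def2-TZVP//B3LYP-D3(BJ)/def2-SVP in the gas phase.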